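`C=C/[CH:3]=[N+:2](/C)[O-:5].FC(F)(F)[C:8]#[CH:7]`

Bonds to make: C3-C7 and O5-C8, both read straight off `C=C/[CH:3]=[N+:2](/C)[O-:5].FC(F)(F)[C:8]#[CH:7]>>C=C[C@H:3]1[N:2](C)[O:5][C:8](C(F)(F)F)=[CH:7]1`. The step drawn here, read from left to right, is a 1,3-dipolar cycloaddition of a nitrone to an alkyne. On the left stand two molecules. In the nitrone, C3 is double-bonded to N2, N2 carries a formal plus charge, and O5 on N2 carries a formal minus charge. N2 also bears a methyl group, and C3 bears a vinyl group and one hydrogen. The alkyne is a terminal one: C7 is the end carbon with its hydrogen, and C8 carries the trifluoromethyl group. On the right stands one molecule, built around a ring of five atoms. The pairing in that ring is specific: C3-C7 joins the nitrone carbon to the hydrogen-bearing end of the alkyne, and O5-C8 joins the nitrone oxygen to the alkyne carbon with the trifluoromethyl group. What has to give way lies in the multiple bonds: C3-N2 drops to a single bond, and C7-C8, a triple bond in the alkyne, is a double bond in the ring. The formal charges on N2 and O5 are gone in the product. C3 is a stereocentre there, drawn with one configuration. A reaction energy here is the product side's energy less the reactant side's, taken between the separate, relaxed molecules of the two sides; a single level serves throughout, B3LYP-D3(BJ)/def2-SVP in the gas phase, for geometries and harmonic frequencies too; in this class two molecules become one. This step's reaction energy is -46.5 kcal/mol in electronic energy and -43.0 kcal/mol with zero-point energy: a correction of +3.5 kcal/mol. The correction is a change in zero-point energy, the energy that every vibration keeps even at absolute zero: one molecule made from two has more vibrations than the two had together. Taking every class together, over 22,029 computed steps in which two molecules become one, none larger than 28 non-hydrogen atoms, the median correction is +4.5 kcal/mol, four in five from +3.4 kcal/mol to +5.6 kcal/mol; so a step of no known class is estimated by its electronic reaction energy plus 4.5 kcal/mol, with 1.1 kcal/mol as the margin. That margin comes from the classes counted, most of them cycloadditions, and holds less often outside them. In this class by itself 424 steps are counted: a median correction of +3.9 kcal/mol, with four in five from +3.3 kcal/mol to +4.3 kcal/mol; the step told here stands inside that range. The finer rule puts the reaction energy with zero-point energy of a further step of the class at its electronic reaction energy plus 3.9 kcal/mol, margin 0.6 kcal/mol (how far that range reaches from its median); the two margins come from how far the corrections scatter; the error of the level itself is in neither. On this step, by the count of molecules alone, -46.5 kcal/mol plus 4.5 kcal/mol gives -42.0 kcal/mol, 1.0 kcal/mol from the computed -43.0 kcal/mol: inside the count's margin of 1.1 kcal/mol. With the class's median instead, -46.5 kcal/mol plus 3.9 kcal/mol makes -42.6 kcal/mol, 0.4 kcal/mol away from the computed -43.0 kcal/mol, inside the class's margin of 0.6 kcal/mol; of the two the class's rule lands nearer.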